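Drawn as `N#C[C:9]1(C#N)[CH2:6][N:1]1c1ccc(C=O)cc1>>N#C[C-:9](C#N)[N+:1](c1ccc(C=O)cc1)=[CH2:6]`, the step has one bond to break, C9-C6, and none to form. The reactant is a neutral molecule built around a three-membered ring of two carbons and one nitrogen, in which N1 is bonded to both C6 and C9 and the two carbons are bonded to each other. C6 is the methylene corner of that ring, with two hydrogens and no other substituent. C9 bears no hydrogen: both of its positions outside the ring are taken by cyano groups. N1 has a benzene ring as its third substituent, and that benzene ring carries a formyl group para to N1. The nitrogen has three single bonds and no formal charge in this drawing. When C9-C6 breaks, the three-membered ring opens, and N1 is left as the middle atom of a chain running from C6 to C9. In the same step, N1-C6 rises to a double bond. The product is a neutral species with two formal charges: N1 now bears the positive one and C9 the negative one, while C6 is a terminal methylene end.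

For this reaction's class there is a card (the numbers of one class's reactions, counted together), made from 49 reactions that we computed ourselves; as drawn, each is a ring opening of an aziridine to an azomethine ylide; without exception they start from an aziridine-2,2-dicarbonitrile with an aryl or hetaryl group on nitrogen. A barrier counts from the minimum at the reactant end of the path; all energies are electronic, at ωB97M-V/def2-TZVP//B3LYP-D3(BJ)/def2-SVP in the gas phase. With 32.6 kcal/mol as their median, eight of ten of the card's barriers fall between 32.1 kcal/mol and 33.5 kcal/mol. Estimating each member by the median of all the others gives a mean absolute error of 0.6 kcal/mol, and 98% of the members come out within two kcal/mol. The estimate for this reaction is 32.6 kcal/mol: the median of the members beside it. The barrier that the calculation finds for this reaction is 33.1 kcal/mol. This barrier lies inside the span in which eight of ten of the card's barriers lie. The estimate came out 0.5 kcal/mol too low, a miss about as large as the card's mean error of 0.6 kcal/mol. At the saddle point, eight of ten of the card's reactions show C9-C6 at 2.00 Å to 2.02 Å; estimate 2.01 Å, calculation 2.02 Å.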